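`CCOC(=O)[CH2:3]/[CH:4]=[CH:8]\[CH:6]=[CH:5]/[CH:10]=[CH2:9]>>CCOC(=O)/[CH:3]=[CH:4]/[CH:8]=[CH:6]\[CH:5]=[CH:10]/[CH3:9]`

`C1CC([CH2:3]/[CH:4]=[CH:8]\[CH:6]=[CH:5]/[CH:10]=[CH2:9])C1>>C1CC(/[CH:3]=[CH:4]/[CH:8]=[CH:6]\[CH:5]=[CH:10]/[CH3:9])C1`

The pair shown is made of two reactions of a single class: from left to right as drawn, a [1,7]-sigmatropic hydrogen shift each time.

Same in both: the ethoxycarbonyl member and the cyclobutyl member are built on one open chain of seven carbons, running C3, C4, C8, C6, C5, C10, C9, with one molecule on each side of the arrow. On the left-hand side of each reaction, C3 is a saturated carbon holding H3 and the group, and C9 is the methylene end of the chain. On the right-hand side, C9 is a methyl end holding the former H3, and C3 is a double-bond carbon holding the group. The bond changes are shared by both reactions. H3-C9 is the new bond, and H3-C3 is lost. C3-C4, C8-C6 and C5-C10 each rise to a double bond. C4-C8, C6-C5 and C10-C9 each drop to a single bond. The one group changed is the one on C3. In the ethoxycarbonyl member, C3 is bonded to the carbonyl carbon of the ester group; in the cyclobutyl member, C3 is bonded to a ring carbon. On both sides of both reactions the group sits directly on C3, an atom whose bonds change, at the opposite end of the chain from C9.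

What is compared throughout is the reaction energy at B3LYP-D3(BJ)/def2-SVP in the gas phase; lower means further towards the negative; at 1.0 kcal/mol or less apart, two reaction energies are too close to call; one definition serves both members: right-hand side less left-hand side, taken between the reactant and the product, each at its lowest located minimum; the four numbers rest on the structures optimised at B3LYP-D3(BJ)/def2-SVP, on which the harmonic frequencies are computed at the same level; in the free energies the temperature is 298.15 K and each molecule is an ideal gas at 1 atm.

For the reaction energy in electronic energy the calculation returns -6.7 kcal/mol for the ethoxycarbonyl member and -3.4 kcal/mol for the cyclobutyl member: a difference of 3.3 kcal/mol, and the ethoxycarbonyl member lies lower.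

The ethoxycarbonyl member's reaction energy in free energy amounts to -6.7 kcal/mol, the cyclobutyl member's to -4.0 kcal/mol; the two differ by 2.7 kcal/mol, with the ethoxycarbonyl member the lower.

The difference, the cyclobutyl member's reaction energy less the ethoxycarbonyl member's, is itself a reaction energy: that of a formal exchange, the cyclobutyl member's reaction run forwards and the ethoxycarbonyl member's run backwards.

From electronic energy to free energy, 0.0 kcal/mol is the shift of the ethoxycarbonyl member's reaction energy and -0.6 kcal/mol that of the cyclobutyl member's; the difference reads +3.3 kcal/mol in electronic energy and +2.7 kcal/mol in free energy and so changes by 0.6 kcal/mol.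

From 63 reactions of this class 140 pairs were formed and counted: a reaction energy shifts by 0.3 kcal/mol in the median, a difference by 0.5 kcal/mol (sizes only); eight in ten differences change by 0.8 kcal/mol at most; of 90 pairs with a lower member in electronic energy, that member is still the lower in free energy in 80, the other one in none, and the call is too close in 10; this pair was itself counted.

For a pair of the class that was not counted, carry the difference in electronic energy over unchanged; eight times out of ten the difference in free energy lies within 0.8 kcal/mol of that; the lower member stays the lower in 80 of 90 pairs that can be ranked; for a single reaction energy the median shift, 0.3 kcal/mol, is not above the 0.5 kcal/mol by which a difference changes; the 0.8 kcal/mol reflects how the differences scatter, not how accurate the harmonic treatment is.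

Carried over unchanged, this pair's difference would be off by 0.6 kcal/mol, within the 0.8 kcal/mol allowed; in electronic energy as in free energy, the lower reaction energy belongs to the ethoxycarbonyl member.

How often such an estimate holds was counted on some computed cases of the class; for further cases it may hold less often.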